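`Cl[C:7]1=[CH:1][CH:3]=[CH:4]C1.O=C/[CH:5]=[CH:6]/C(F)(F)F`

As drawn, both reactions start from the same five-membered ring, `Cl[C:7]1=[CH:1][CH:3]=[CH:4]C1`, in which C7 carries the chlorine and C4 is the far end of the diene. Each partner is an alkene with an aldehyde group on C5. The two partners differ in one group, on C6: `O=C/[CH:5]=[CH:6]/C(F)(F)F` carries a trifluoromethyl group there, and `CO/[CH:6]=[CH:5]/C=O` carries a methoxy group. C7-C6 forms and C4-C5 forms, so the varied group stands directly on a reacting atom, and that atom closes onto the chlorine-bearing carbon. C1-C3 rises to a double bond. C7-C1 drops to a single bond, C3-C4 drops to a single bond and C6-C5 drops to a single bond.

The forecaster reasoned that the methoxy group would feed electron density through the double bond into the carbonyl. It expected this to damp the pull of the aldehyde and leave a sluggish partner for the diene. The forecaster thought the trifluoromethyl group would add to the pull of the aldehyde. It expected some cost from bringing that group up to C7. The forecaster judged that the electronic gain would outweigh this cost. It concluded that the trifluoromethyl member would have the lower barrier, and it put a definite size on the gap.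

Energies are given in electronic energy at ωB97M-V/def2-TZVP//B3LYP-D3(BJ)/def2-SVP in the gas phase, unless something else is named, and a barrier is counted from the separated molecules. Each member's transition state is the exo one; the endo paths are not compared here. The blind forecast that the trifluoromethyl member would have the lower barrier holds: the barrier in electronic energy above the separated molecules at ωB97M-V/def2-TZVP//B3LYP-D3(BJ)/def2-SVP in the gas phase for the trifluoromethyl member, 11.0 kcal/mol, is lower than that for the methoxy member, 21.6 kcal/mol. On the size of the separation, the blind forecast of 4.0 kcal/mol for the gap by which the trifluoromethyl member would lie below the other, both barriers taken in electronic energy above the separated molecules at ωB97M-V/def2-TZVP//B3LYP-D3(BJ)/def2-SVP in the gas phase, came out 6.6 kcal/mol too small. Going from one member to the other, the barrier in electronic energy above the separated molecules at ωB97M-V/def2-TZVP//B3LYP-D3(BJ)/def2-SVP in the gas phase of the methoxy member lies 10.6 kcal/mol above that of the trifluoromethyl member. A second pair of barriers stands beside these: the barrier in electronic energy above the separated molecules at B3LYP-D3(BJ)/def2-SVP in the gas phase for the trifluoromethyl member, 3.9 kcal/mol, is lower than that for the methoxy member, 15.9 kcal/mol.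

The changed group stands on C6. The bond to ask about next is C7-C6. In the optimised structures, C7-C6 at the transition state of the methoxy member, 2.05 Å, is shorter than that bond at the transition state of the trifluoromethyl member, 2.16 Å. The bond orders are of Wiberg's kind, in the IAO basis, at B3LYP-D3(BJ)/def2-SVP. The share of its change in bond order that C7-C6 has made at the transition state of the methoxy member, 50%, is larger than that at the transition state of the trifluoromethyl member, 42%.

Then comes C4-C5, the other new bond, which joins the ring to the carbon bearing the aldehyde group. C4-C5 at the transition state of the methoxy member, 2.29 Å, is shorter than that bond at the transition state of the trifluoromethyl member, 2.33 Å. The share of its change in bond order that C4-C5 has made at the transition state of the trifluoromethyl member, 32%, and that at the transition state of the methoxy member, 36%, are about the same.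

Each saddle point also has its own pair of forming bonds: C7-C6 at the transition state of the trifluoromethyl member, 2.16 Å, is shorter than C4-C5, 2.33 Å, and C4-C5 at the transition state of the methoxy member, 2.29 Å, is longer than C7-C6, 2.05 Å. As for the position along the path, the transition state of the trifluoromethyl member is early, and the transition state of the methoxy member is central. The step closes at the products, where the reaction energy in electronic energy between the separate, relaxed molecules of the two sides at ωB97M-V/def2-TZVP//B3LYP-D3(BJ)/def2-SVP in the gas phase for the trifluoromethyl member, -33.0 kcal/mol, is lower than that for the methoxy member, -22.9 kcal/mol.

Does the C7-C6 distance at the transition state go along with the barrier here?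

In this pair the lower barrier in electronic energy above the separated molecules at ωB97M-V/def2-TZVP//B3LYP-D3(BJ)/def2-SVP in the gas phase goes with the longer C7-C6 distance at the transition state.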